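`C[c:2]1[n:10][n:1][cH:11][n:6][n:3]1.[CH2:5]=[CH2:7]>>C[C@@:2]12[N:10]=[N:1][C@@H:11]([N:6]=[N:3]1)[CH2:7][CH2:5]2`

`C[c:2]1[n:10][n:1][cH:11][n:6][n:3]1.FC(F)(F)[CH:5]=[CH2:7]>>C[C@@:2]12[N:10]=[N:1][C@@H:11]([N:6]=[N:3]1)[CH2:7][C@@H:5]2C(F)(F)F`

One class holds both reactions shown: taken from left to right as drawn, either one is a Diels-Alder reaction of an azine with an alkene or allene.

Same in both, the hydrogen member and the trifluoromethyl member: the left-hand side holds one six-membered ring of four nitrogens and two carbons, with a methyl group on one of the carbons. Ring order: C2, N10, N1, C11, N6, N3; the methyl group is on C2, and C11 carries a hydrogen. The other molecule on the left is an alkene, C5 double-bonded to C7. The right-hand side is one bicyclic molecule: C2 and C11 are linked by three bridges, one through N10 and N1, one through N3 and N6, one through C5 and C7. New on the right: C2-C5 and C11-C7. Nothing is cut outright. What is gone is the double bond C5-C7, which drops to a single bond. In the ring, C2-N3, C2-N10, N6-C11 and N1-C11 each drop to a single bond, while N3-N6 and N10-N1 each rise to a double bond. The one group that changes sits on C5: a hydrogen in the hydrogen member, the trifluoromethyl group in the trifluoromethyl member. On the left C5 is an alkene carbon; on the right it is bonded to C2 and C7 and keeps the group. So the group stands directly on an atom whose bonds change, on both sides.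

The structures of reactants and products were optimised once, at B3LYP-D3(BJ)/def2-SVP, and their harmonic frequencies come from that level too; lower means more negative or less positive, and a lower member is named only where the two differ by more than 1.0 kcal/mol; only the kind of energy changes; level and medium stay B3LYP-D3(BJ)/def2-SVP and the gas phase; for both members the reaction energy is taken between the separate, relaxed molecules of the two sides, right-hand side less left-hand side; zero-point correction means adding, for each molecule, the energy that its harmonic vibrations keep at absolute zero.

The hydrogen member's reaction energy in electronic energy amounts to -24.9 kcal/mol, the trifluoromethyl member's to -22.8 kcal/mol; the two differ by 2.1 kcal/mol, with the hydrogen member the lower.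

In the zero-point-corrected energy the hydrogen member shows a reaction energy of -19.6 kcal/mol, the trifluoromethyl member one of -18.3 kcal/mol: the hydrogen member is lower in reaction energy by 1.3 kcal/mol.

Subtracting the hydrogen member's reaction energy from the trifluoromethyl member's gives the energy of a formal exchange: the trifluoromethyl member's reaction forwards, the hydrogen member's backwards.

The step from electronic energy to the zero-point-corrected energy changes the reaction energy of the hydrogen member by +5.3 kcal/mol and that of the trifluoromethyl member by +4.5 kcal/mol; that takes the difference from +2.1 kcal/mol to +1.3 kcal/mol: a change of 0.8 kcal/mol.

For this class the count runs over 319 pairs, which draw on 277 reactions: the median sizes are 4.3 kcal/mol for the shift of a reaction energy and 0.3 kcal/mol for the change of a difference; in eight pairs out of ten the change stays at 0.6 kcal/mol or less; for the 233 pairs that can be ranked in electronic energy, the ranking in the zero-point-corrected energy is the same in 214, reversed in none and too close to call in 19; the pairs counted for the class include this pair.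

If a further pair from the class is to be judged, estimate the difference in the zero-point-corrected energy by the one in electronic energy; eight times out of ten the two lie within 0.6 kcal/mol; of the 233 ranked pairs the ranking survives in 214; single reaction energies are shifted at least twice as much, 4.3 kcal/mol against 0.3 kcal/mol in the median; whether the harmonic treatment is right in itself, these counts do not say.

For this pair the rule is off by 0.8 kcal/mol, a miss outside the 0.6 kcal/mol that covers eight pairs in ten; and the hydrogen member keeps the lower reaction energy from electronic energy to the zero-point-corrected energy.

How often such an estimate holds was counted on some computed cases of the class; for further cases it may hold less often.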